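A: In `Clc1cccc([C@@H:8]([CH:6]=[CH2:7])[S:4][C:2]#[N:5])c1>>Clc1cccc(/[CH:8]=[CH:6]\[CH2:7][N:5]=[C:2]=[S:4])c1`, N5-C7 has to be made and S4-C8 has to be broken.

B: What stands at the ends of those two bonds?

A: C8 carries the chlorophenyl ring and a vinyl group, whose methylene end is C7. S4 sits on C8 and bears the cyano group, with C2 as its carbon and N5 as its nitrogen. The new bond joins that nitrogen to the methylene end.

B: And what happens to the bonds in between?

A: C2-S4 rises to a double bond and N5-C2 drops to a double bond. C6-C7 drops to a single bond, and C8-C6 rises to a double bond.

B: So how do you class the step?

A: The step drawn here, read from left to right, is a [3,3]-sigmatropic rearrangement of an allylic cyanate or thiocyanate to an isocyanate or isothiocyanate.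

B: What does the saddle point look like?

A: There the reacting atoms C7, C6, C8, S4, C2 and N5 form a ring of six atoms. That saddle point and the minima on both sides were optimised at B3LYP-D3(BJ)/def2-SVP. Then B3LYP/def2-SVP and M06-2X/6-31G(d) were applied as single points on those structures.

B: How high is the barrier at each of these levels, and how far apart do the numbers lie?

A: The setting, unless another is named: electronic energy, B3LYP-D3(BJ)/def2-SVP, the gas phase; a barrier is measured from the reactant at its lowest located minimum.

B: Start with the shifts. What happens at B3LYP/def2-SVP?

A: Going from B3LYP-D3(BJ)/def2-SVP to B3LYP/def2-SVP//B3LYP-D3(BJ)/def2-SVP, in electronic energy in the gas phase, raises the barrier, counted from the reactant at its lowest located minimum, by 1.4 kcal/mol.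

B: And at M06-2X/6-31G(d)?

A: Going from B3LYP-D3(BJ)/def2-SVP to M06-2X/6-31G(d)//B3LYP-D3(BJ)/def2-SVP, in electronic energy in the gas phase, raises the barrier, counted from the reactant at its lowest located minimum, by 7.9 kcal/mol.

B: Now the barriers themselves, please.

A: In the calculation, keeping the structures of the saddle point and of the minima on both sides as B3LYP-D3(BJ)/def2-SVP gave them, the barrier in electronic energy above the reactant at its lowest located minimum in the gas phase is 15.3 kcal/mol at B3LYP-D3(BJ)/def2-SVP, 16.7 kcal/mol at B3LYP/def2-SVP and 23.2 kcal/mol at M06-2X/6-31G(d).

B: What about the whole step, from the allylic reactant to the isothiocyanate product?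

A: The optimisation level comes with a -14.9 kcal/mol reaction energy at B3LYP-D3(BJ)/def2-SVP in the gas phase, in electronic energy, between the reactant and the product, each at its lowest located minimum. Next stands a -18.4 kcal/mol reaction energy at B3LYP/def2-SVP//B3LYP-D3(BJ)/def2-SVP in the gas phase, in electronic energy, between the reactant and the product, each at its lowest located minimum. The remaining entry is a -10.9 kcal/mol reaction energy at M06-2X/6-31G(d)//B3LYP-D3(BJ)/def2-SVP in the gas phase, in electronic energy, between the reactant and the product, each at its lowest located minimum.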